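`C=CC[N+:6](=[CH2:3])[O-:4].C[Se][CH:5]=[CH2:8]>>C=CC[N:6]1[CH2:3][CH2:8][C@H:5]([Se]C)[O:4]1`

`C=CC[N+:6](=[CH2:3])[O-:4].C1CC1[CH:5]=[CH2:8]>>C=CC[N:6]1[CH2:3][CH2:8][C@H:5](C2CC2)[O:4]1`

One class holds both reactions shown: taken from left to right as drawn, either one is a 1,3-dipolar cycloaddition of a nitrone to an alkene.

Both reactions have the same nitrone on their left-hand side: it has an allyl group on N6, and N6 bears a positive formal charge, is double-bonded to the methylene carbon C3 and carries the negatively charged O4. The partner on that side is in each case a terminal alkene, with a methylene end at C8 and its double bond to C5. The right-hand side of each reaction is one molecule holding a ring of five atoms, running N6, C3, C8, C5, O4 and back to N6. Two new bonds close that ring in both members: C3-C8 forms and O4-C5 forms. C3-N6 drops to a single bond, C8-C5 drops to a single bond, and the formal charges on N6 and O4 are gone. The one group that is changed stands on C5. In the methylseleno member C5 carries the methylseleno group, attached through selenium; in the cyclopropyl member it carries the cyclopropyl group, attached through a carbon of its three-membered ring. On the left-hand side that group sits on an alkene carbon; on the right-hand side it sits on the ring carbon bonded to O4. On either side it stands directly on an atom whose bonds change.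

The same structures, those optimised in the gas phase, are used in both media; either member's reaction energy is a difference between the separate, relaxed molecules of the two sides: right-hand side less left-hand side; a difference of 1.0 kcal/mol or less is too close to call; above that, the lower reaction energy is the more negative or less positive one; only the medium changes; the reaction energies stay electronic and at B3LYP-D3(BJ)/def2-SVP. In the gas phase the reaction energy of the methylseleno member is -33.3 kcal/mol and that of the cyclopropyl member -32.2 kcal/mol, so that the methylseleno member lies 1.1 kcal/mol lower. In a conductor-like polarizable continuum model of acetonitrile, -29.4 kcal/mol is computed as the reaction energy of the methylseleno member, -29.1 kcal/mol as that of the cyclopropyl member; with a difference of 0.3 kcal/mol no lower member is named. Run the cyclopropyl member's reaction forwards and the methylseleno member's backwards, on paper: the energy of that exchange is the cyclopropyl member's reaction energy less the methylseleno member's. From the gas phase to the conductor-like model of acetonitrile, +3.9 kcal/mol is the shift of the methylseleno member's reaction energy and +3.1 kcal/mol that of the cyclopropyl member's; the difference between the two changes by 0.8 kcal/mol, from +1.1 kcal/mol to +0.3 kcal/mol. From 353 reactions of this class 286 pairs were formed and counted: a reaction energy shifts by 3.9 kcal/mol in the median, a difference by 0.7 kcal/mol (sizes only); eight in ten differences change by 1.4 kcal/mol at most; for the 195 pairs that can be ranked in the gas phase, the ranking in the conductor-like model of acetonitrile is the same in 161, reversed in none and too close to call in 34; this pair was itself counted. If a further pair from the class is to be judged, take the difference as it stands in the gas phase and use that value in the conductor-like model of acetonitrile: eight pairs out of ten stay within 1.4 kcal/mol; in 161 of the 195 ranked pairs the lower member stays the same; the 0.7 kcal/mol of a difference compares with 3.9 kcal/mol for a reaction energy on its own: at least double; agreement between the two settings is counted; the accuracy of the continuum model is a separate matter. This pair's own difference changes by 0.8 kcal/mol between the two settings, within the rule's 1.4 kcal/mol; the methylseleno member lies lower in the gas phase, while in the conductor-like model of acetonitrile no lower member can be named.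

How often such an estimate holds was counted on some computed cases of the class; for further cases it may hold less often.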